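`FC(F)[C:1]#[N+:5][S-:6].COC[C:3](c1ncco1)=[O:9]>>COC[C@@:3]1(c2ncco2)[S:6][N:5]=[C:1](C(F)F)[O:9]1`

`[CH:1]#[N+:5][S-:6].COC[C:3](c1ncco1)=[O:9]>>COC[C@:3]1(c2ncco2)[S:6][N:5]=[CH:1][O:9]1`

The two reactions shown share their class: either one, taken from left to right as drawn, is a 1,3-dipolar cycloaddition of a nitrile sulfide to a carbonyl group.

One group separates the two reactions: the difluoromethyl member carries a difluoromethyl group on C1, and the hydrogen member carries a hydrogen atom there. The left-hand side of each reaction holds two molecules. One is the nitrile sulfide, a chain of C1, N5 and S6, drawn with a triple bond between C1 and N5, a positive formal charge on N5 and a negative formal charge on S6. The other is the same ketone in both members: its carbonyl carbon C3, double-bonded to O9, bears a methoxymethyl group and an oxazole ring. The right-hand side of each reaction holds one molecule, which has a five-membered ring in addition to the oxazole ring. That ring is made up of C1, N5, S6, C3 and O9. Two bonds form, C1-O9 and S6-C3. C1-N5 drops to a double bond, O9-C3 drops to a single bond, and the formal charges on N5 and S6 are gone. The changed group stands directly on an atom whose bonds change, on both sides of the reaction. On the left-hand side, C1 bears it at the end of the nitrile sulfide chain; on the right-hand side, C1 is the ring carbon between O9 and N5, and the group is its substituent.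

Reactants and products keep the structures optimised at B3LYP-D3(BJ)/def2-SVP, where their harmonic frequencies are computed as well; a reaction energy is, for both members, the difference between the separate, relaxed molecules of the two sides, left-hand side subtracted from right-hand side; the reaction energies compared come from the single level B3LYP-D3(BJ)/def2-SVP, for the gas phase; which member has the lower, that is the more negative, reaction energy is said only for differences above 1.0 kcal/mol; free energy is meant at 298.15 K, with each molecule as an ideal gas at 1 atm; where two molecules become one, the free motion of two is traded for vibration in one, and the entropy so lost puts the reaction energy in free energy above the electronic one.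

The difluoromethyl member has a reaction energy of -36.0 kcal/mol in electronic energy, the hydrogen member one of -33.0 kcal/mol; the difference comes to 3.0 kcal/mol, and the lower value belongs to the difluoromethyl member.

Taken in free energy, the reaction energy is -19.0 kcal/mol in the difluoromethyl member's case and -17.1 kcal/mol in the hydrogen member's, so that the difluoromethyl member lies 1.9 kcal/mol lower.

The hydrogen member's reaction energy less the difluoromethyl member's equals the energy of an exchange on paper, in which the hydrogen member's reaction runs forwards and the difluoromethyl member's backwards.

As the kind of energy changes, the difluoromethyl member's reaction energy shifts by +17.0 kcal/mol, the hydrogen member's by +15.9 kcal/mol; the difference reads +3.0 kcal/mol in electronic energy and +1.9 kcal/mol in free energy and so changes by 1.1 kcal/mol.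

For this class the count runs over 38 pairs, which draw on 36 reactions: the median shift of a reaction energy is 16.7 kcal/mol in size, the median change of a difference 0.9 kcal/mol; eight in ten differences change by 1.1 kcal/mol or less; a lower member can be named in electronic energy in 31 pairs: in free energy the same member is lower in 30, the other in none, and the call is too close in 1; this pair was itself counted.

Looking ahead to the next pair of this class, estimate the difference in free energy by the one in electronic energy; eight times out of ten the two lie within 1.1 kcal/mol; in 30 of the 31 ranked pairs the lower member stays the same; one reaction energy alone shifts by 16.7 kcal/mol in the median, at least double the 0.9 kcal/mol of a difference; agreement between the two settings is counted; the accuracy of the harmonic treatment is a separate matter.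

This pair's own difference changes by 1.1 kcal/mol between the two settings, within the rule's 1.1 kcal/mol; and the difluoromethyl member keeps the lower reaction energy from electronic energy to free energy.

How often such an estimate holds was counted on some computed cases of the class; for further cases it may hold less often.

With the geometries unchanged, a better level, ωB97M-V/def2-TZVP, gives electronic reaction energies of -45.2 kcal/mol for the difluoromethyl member and -40.3 kcal/mol for the hydrogen member.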